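I start with the drawing and read off what sits where.

`CC[C:9](=O)[N:5](C)/[CH:1]=[N:6]/C(C)C>>CC[C:9](=O)[N:6](C(C)C)/[CH:1]=[N:5]/C`

On the left, N5 carries a methyl group and the acyl carbon C9. C9 holds its oxygen and an ethyl group. N5 is also bonded to C1, a carbon with one hydrogen. C1 is double-bonded to N6, and N6 carries an isopropyl group. On the right, C9 stands on N6, next to the isopropyl group. N5 keeps its methyl group and now has the double bond to C1. So the acyl group changes nitrogen, and C1 stays between the two nitrogens on both sides.

As drawn, from left to right, this step is a 1,3-shift of an acyl group between the two nitrogens of an amidine.

I fix the bookkeeping now. C9-N6 forms. C9-N5 breaks. N5-C1 rises to a double bond. C1-N6 drops to a single bond.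

Three questions are open. How high is the saddle point between these two sides? How far does that number differ from level to level? How far apart do the two ends lie?

The saddle point and the minima on both sides were optimised at B3LYP-D3(BJ)/def2-SVP in the gas phase. Every other level here is a single point on those geometries. The level is B3LYP-D3(BJ)/def2-SVP in the gas phase, the energies are given in electronic energy and a barrier is counted from the reactant at its lowest located minimum, unless something else is named.

I take the shifts now and the barriers after them. The dispersion term comes up for me at once.

At B3LYP-D3(BJ)/def2-SVP, in electronic energy, the D3(BJ) dispersion term lowers the barrier, counted from the reactant at its lowest located minimum, by 1.6 kcal/mol.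

Now I change both functional and basis set. From B3LYP-D3(BJ)/def2-SVP to M06-2X/6-311+G(d,p)//B3LYP-D3(BJ)/def2-SVP the barrier, counted from the reactant at its lowest located minimum, rises by 1.8 kcal/mol; both barriers are in electronic energy in the gas phase.

I keep that functional and take its other basis set. From B3LYP-D3(BJ)/def2-SVP to M06-2X/6-31G(d)//B3LYP-D3(BJ)/def2-SVP the barrier, counted from the reactant at its lowest located minimum, rises by 3.0 kcal/mol; both barriers are in electronic energy in the gas phase.

One functional remains. From B3LYP-D3(BJ)/def2-SVP to ωB97X-D/def2-TZVP//B3LYP-D3(BJ)/def2-SVP the barrier, counted from the reactant at its lowest located minimum, moves by 0.0 kcal/mol: the two values count as about the same; both barriers are in electronic energy in the gas phase.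

Now I write the barriers down, starting from the geometry's own level. On the geometries optimised at B3LYP-D3(BJ)/def2-SVP, the saddle point's and those of the minima on both sides, the barrier in electronic energy above the reactant at its lowest located minimum in the gas phase comes to 40.3 kcal/mol at B3LYP-D3(BJ)/def2-SVP, 41.9 kcal/mol at B3LYP/def2-SVP, 42.1 kcal/mol at M06-2X/6-311+G(d,p), 43.3 kcal/mol at M06-2X/6-31G(d) and 40.3 kcal/mol at ωB97X-D/def2-TZVP.

The third question remains, and I go through the levels once more. I begin with a reaction energy of 3.6 kcal/mol in electronic energy between the reactant and the product, each at its lowest located minimum at B3LYP-D3(BJ)/def2-SVP in the gas phase.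

Next I note a reaction energy of 5.5 kcal/mol in electronic energy between the reactant and the product, each at its lowest located minimum at B3LYP/def2-SVP//B3LYP-D3(BJ)/def2-SVP in the gas phase.

The entry after that is a reaction energy of 4.2 kcal/mol in electronic energy between the reactant and the product, each at its lowest located minimum at M06-2X/6-311+G(d,p)//B3LYP-D3(BJ)/def2-SVP in the gas phase.

Then comes a reaction energy of 4.4 kcal/mol in electronic energy between the reactant and the product, each at its lowest located minimum at M06-2X/6-31G(d)//B3LYP-D3(BJ)/def2-SVP in the gas phase.

I close the list with a reaction energy of 4.0 kcal/mol in electronic energy between the reactant and the product, each at its lowest located minimum at ωB97X-D/def2-TZVP//B3LYP-D3(BJ)/def2-SVP in the gas phase.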